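`CCOC(=O)[C:4]1=[C:6](C(F)(F)F)[C@H:3]2CC[C@@H:9]1[C:7]2=[O:1]>>CCOC(=O)[C:4]1=[CH:9]CC[CH:3]=[C:6]1C(F)(F)F.[C-:7]#[O+:1]`

`CCC[C:4]1=[C:6](C(F)(F)F)[C@H:3]2CC[C@@H:9]1[C:7]2=[O:1]>>CCC[C:4]1=[CH:9]CC[CH:3]=[C:6]1C(F)(F)F.[C-:7]#[O+:1]`

Read from left to right, both reactions drawn here are of one class: each is a cheletropic loss of carbon monoxide from a cyclic ketone to a diene.

Same in both the ethoxycarbonyl member and the propyl member: the bicyclic core. Each reactant is a bridged ketone with seven ring carbons. The bridgehead carbons C3 and C9 each carry one hydrogen and are joined by three bridges: the carbonyl carbon C7 with its oxygen O1, a two-carbon methylene bridge, and the alkene bridge of C6 and C4. C6 bears a trifluoromethyl group in both members.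

Two bonds break, C3-C7 and C9-C7, and no bond forms between atoms that were unbonded. C7 departs with O1 as one molecule, and C7-O1 rises to a triple bond. In the remaining ring, C6-C4 drops to a single bond, C3-C6 rises to a double bond, and C4-C9 rises to a double bond.

The one change is the group on C4: an ester group joined through its carbonyl carbon in the ethoxycarbonyl member, a straight three-carbon chain in the propyl member. C4 keeps its three neighbours, and it is one end of both C6-C4 and C4-C9. The changed group therefore sits on an atom that loses no neighbour, directly next to C9, which loses its bond to C7.

The products of each member are carbon monoxide and a six-membered carbocycle, a cyclohexadiene carrying the trifluoromethyl group and, on the neighbouring ring carbon, that member's group.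

Each structure is the one optimised in the gas phase, and the solvent model is laid on it by a single point; the barriers are told in electronic energy, all of them at B3LYP-D3(BJ)/def2-SVP; gaps of 1.0 kcal/mol or less are left uncalled; the zero of both barriers is the reactant at its lowest located minimum.

In the gas phase the barrier is 32.0 kcal/mol for the ethoxycarbonyl member and 35.7 kcal/mol for the propyl member; the gap is 3.7 kcal/mol, and the lower barrier is the ethoxycarbonyl member's.

The barriers in a conductor-like polarizable continuum model of toluene are 32.7 kcal/mol for the ethoxycarbonyl member and 36.7 kcal/mol for the propyl member, a gap of 4.0 kcal/mol with the ethoxycarbonyl member as the lower.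

Between the gas phase and the conductor-like model of toluene the two barriers move by +0.7 kcal/mol (the ethoxycarbonyl member) and +1.0 kcal/mol (the propyl member); with its sign, as the propyl member's barrier less the ethoxycarbonyl member's, the gap reads +3.7 kcal/mol and then +4.0 kcal/mol: a move of 0.3 kcal/mol.

With 320 pairs of 264 reactions of this class counted, a barrier's move has a median size of 1.1 kcal/mol, a gap's move one of 0.1 kcal/mol, and eight of ten gaps move by no more than 0.3 kcal/mol; the order that is called in the gas phase, in 131 pairs, stands in the conductor-like model of toluene in 122, is turned round in none and is too close to call in 9; this pair is one of those counted.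

Should a further pair of this class come up, what the gap is in the gas phase serves as the estimate in the conductor-like model of toluene, and 0.3 kcal/mol is what eight of ten keep within; the barriers themselves move at least twice as far: 1.1 kcal/mol in the median against 0.1 kcal/mol; what is counted is how the change of medium carries through a pair, not the error of the continuum model.

Here the gap moves by 0.3 kcal/mol and so lies within the 0.3 kcal/mol that eight of ten keep; and the order stands: the lower barrier is the ethoxycarbonyl member's in the gas phase and in the conductor-like model of toluene.

How often such an estimate holds was counted on some computed cases of the class; for further cases it may hold less often.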